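Let us begin with what the board shows us. On the left we draw `[CH:9]#[N+:3][NH-:4]`, a chain of three atoms. C9 carries one hydrogen and is triply bonded to N3, N3 bears a formal positive charge, and N4 carries one hydrogen and a formal negative charge. Beside it we draw `CC(=O)OC[C:8]1=[CH:2]CCC1`, a cyclopentene ring with the double bond between C8 and C2. C8 holds the acetoxymethyl group and C2 holds one hydrogen. Both alkene carbons are also bonded to a ring methylene.

Now we ask how the two ends of the chain can meet the two ends of the double bond. We see two ways of pairing them. In the acetoxymethyl-bearing carbon at carbon path, `[CH:9]#[N+:3][NH-:4].CC(=O)OC[C:8]1=[CH:2]CCC1>>CC(=O)OC[C@@:8]12CCC[C@@H:2]1[NH:4][N:3]=[CH:9]2`, C9-C8 and N4-C2 form. In the acetoxymethyl-bearing carbon at nitrogen path, `[CH:9]#[N+:3][NH-:4].CC(=O)OC[C:8]1=[CH:2]CCC1>>CC(=O)OC[C@@:8]12CCC[C@@H:2]1[CH:9]=[N:3][NH:4]2`, C9-C2 and N4-C8 form. Either way two bonds form, and the atoms C9, N3, N4, C2 and C8 close a new ring of five atoms. In both products as drawn, C8-C2 drops to a single bond. C9-N3 is triple in the chain and double in both products. C8 carries no hydrogen in either product, and C2 keeps its one hydrogen. The drawings differ in which end of the chain lands on the carbon that holds the acetoxymethyl group.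

What would one expect from these drawings alone? The forecaster reasoned that C9 would carry the largest coefficient of the dipole. It reasoned that C2 would carry the largest filled-orbital coefficient of the alkene, and that the matched pairing would join C9 to C2 and N4 to C8. The forecaster argued that C9 would prefer the unencumbered C2 and that N4 would tolerate C8 with its acetoxymethyl group. The forecaster thought that C8 would support partial positive character better than C2 would. The forecaster expected that the acetoxymethyl-bearing carbon at nitrogen path would have the lower barrier. The forecaster guessed a size for the gap between the two barriers as well.

What follows is electronic energy at ωB97M-V/def2-TZVP on geometries from B3LYP-D3(BJ)/def2-SVP in the gas phase, with each barrier counted from the separated molecules, wherever nothing else is named. On the pairing of the ends, the blind forecast that the acetoxymethyl-bearing carbon at nitrogen path would have the lower barrier holds: the barrier in electronic energy above the separated molecules at ωB97M-V/def2-TZVP//B3LYP-D3(BJ)/def2-SVP in the gas phase on the acetoxymethyl-bearing carbon at nitrogen path, 5.7 kcal/mol, is lower than that on the acetoxymethyl-bearing carbon at carbon path, 6.9 kcal/mol. The blind forecast of 2.5 kcal/mol for the gap by which the acetoxymethyl-bearing carbon at nitrogen path would lie below the other, both barriers taken in electronic energy above the separated molecules at ωB97M-V/def2-TZVP//B3LYP-D3(BJ)/def2-SVP in the gas phase, came out 1.3 kcal/mol too large, which counts as a hit.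

Now we walk along each path to its saddle point, where the reacting atoms form a ring of five atoms. By bond order is meant the Wiberg bond order in the IAO basis, at B3LYP-D3(BJ)/def2-SVP. Along the acetoxymethyl-bearing carbon at carbon path we watch C9-C8 and N4-C2. C9-C8 has made 23% of its change in bond order at the transition state of the acetoxymethyl-bearing carbon at carbon path, and N4-C2 has made 22% of its change in bond order. At the transition state of the acetoxymethyl-bearing carbon at carbon path, C9-C8 and N4-C2 are about equally far along.

Turning to the acetoxymethyl-bearing carbon at nitrogen path, we watch C9-C2 and N4-C8 in the same way. C9-C2 has made 27% of its change in bond order at the transition state of the acetoxymethyl-bearing carbon at nitrogen path, and N4-C8 has made 23% of its change in bond order. C9-C2 and N4-C8 are about equally far along at the transition state of the acetoxymethyl-bearing carbon at nitrogen path.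

Where on the road from the separated molecules to the product do these saddle points stand? The transition state is early in both paths. Setting the two saddle points next to each other on the board, the two paths are about the same in the mean share of their change in bond order that the two forming bonds have made and the synchronicity, all at the transition state.

Now we come back to the fork. For the gap between the two saddle points, the barrier in electronic energy above the separated molecules at ωB97M-V/def2-TZVP//B3LYP-D3(BJ)/def2-SVP in the gas phase of the acetoxymethyl-bearing carbon at carbon path lies 1.2 kcal/mol above that of the acetoxymethyl-bearing carbon at nitrogen path. The acetoxymethyl-bearing carbon at nitrogen path is favoured over the acetoxymethyl-bearing carbon at carbon path, of the paths computed.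

At the other end of each path stand the two products as we drew them. The reaction energy in electronic energy between the separate, relaxed molecules of the two sides at ωB97M-V/def2-TZVP//B3LYP-D3(BJ)/def2-SVP in the gas phase on the acetoxymethyl-bearing carbon at carbon path, -69.0 kcal/mol, is higher than that on the acetoxymethyl-bearing carbon at nitrogen path, -72.2 kcal/mol. Beside the barriers we began with, we write one more pair, and the barrier in electronic energy above the separated molecules at B3LYP-D3(BJ)/def2-SVP in the gas phase on the acetoxymethyl-bearing carbon at carbon path, 3.1 kcal/mol, is higher than that on the acetoxymethyl-bearing carbon at nitrogen path, 0.5 kcal/mol.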